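Which bonds change in `C[Se@:1]([CH2:8][C:6](c1ccoc1)=[CH2:9])=[O:7]>>C[Se:1][O:7][CH2:9][C:6](c1ccoc1)=[CH2:8]`, and how far does the barrier of a step like this one depend on the kind of calculation behind it?

The bond to be made is C9-O7, and the bond to be broken is C8-Se1. As drawn, from left to right, this step is a [2,3]-sigmatropic rearrangement of an allylic sulfoxide or selenoxide (the Mislow-Evans type). Let us take the reactant piece by piece. Se1 carries three groups as drawn: a methyl group, the oxygen O7 on a double bond, and the methylene carbon C8. The drawing also gives Se1 a defined configuration, so it is a stereocentre. C8 is joined to C6, and C6 carries the terminal methylene C9 on a double bond, so the allyl unit runs C8, C6, C9. The third group on C6 is a furan ring, attached through a ring carbon that has one carbon between it and the ring oxygen. The furan atoms are drawn alike on both sides of the arrow, and none of them is a reacting atom.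

Now the changes. C9-O7 forms at the methylene end of the allyl unit that starts out free of selenium, and C8-Se1 breaks at the other end. C6-C8 rises to a double bond, C9-C6 drops to a single bond, and Se1-O7 drops to a single bond. At the saddle point, Se1, O7, C9, C6 and C8 form a ring of five atoms. In the product, O7 bears Se1 and C9, Se1 bears the methyl group and O7 and is no longer a stereocentre, and C8 is the new terminal methylene on C6.

Gas phase, electronic energies, barriers from the reactant at its lowest located minimum; the geometries come from B3LYP-D3(BJ)/def2-SVP. This step's barrier is 9.3 kcal/mol at B3LYP-D3(BJ)/def2-SVP and 12.1 kcal/mol at B3LYP-D3(BJ)/def2-TZVP: it moves by +2.8 kcal/mol. In its class, 99 steps computed alike, the same change comes to +5.9 kcal/mol in the median and to between +2.4 kcal/mol and +7.2 kcal/mol in eight of ten: this step lies inside that span. The barrier at B3LYP-D3(BJ)/def2-SVP with the class's median added came within 3.5 kcal/mol of the barrier at B3LYP-D3(BJ)/def2-TZVP in eight of ten or more of these steps: allow for as much on a next step of the class. For this step too the sum came within the allowance: 15.2 kcal/mol, 3.1 kcal/mol from its barrier at B3LYP-D3(BJ)/def2-TZVP; with nothing added the two barriers lie 2.8 kcal/mol apart; this step is itself among the 99 steps counted.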